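Start with the groups at the reacting atoms in `COC(=O)[c:1]1[n:9][n:11][cH:8][n:10][n:5]1.CO[C:4]#[C:2]C>>COC(=O)[C@:1]12[N:9]=[N:11][C@H:8]([N:10]=[N:5]1)[C:2](C)=[C:4]2OC`: on the ring, C1 bears a methyl ester and C8 bears a hydrogen; on the alkyne, C4 bears a methoxy group and C2 bears a methyl group. As drawn, from left to right, this step is a Diels-Alder reaction of an azine with an alkyne. The left side holds two molecules. One is a six-membered ring of four nitrogens and two carbons, with C1 and C8 facing each other across the ring. The other is an open chain whose triple bond is C4-C2. The right side holds one molecule, a bicycle. Two bonds form: C1-C4 joins the ester-bearing carbon to the methoxy-bearing carbon, and C8-C2 joins the hydrogen-bearing carbon to the methyl-bearing carbon. The drawing shows no bond lost outright, and the other changes are changes of bond order. C4-C2 drops to a double bond. C1-N5, C1-N9, N10-C8 and N11-C8 drop to single bonds, while N5-N10 and N9-N11 rise to double bonds. C1 and C8 are now the two bridgeheads, each with four single bonds, and three bridges of two atoms each link them: N9-N11, N5-N10 and C4-C2. Any two of these bridges, with the bridgeheads, make a six-membered ring. Both bridgeheads are drawn as stereocentres in the product. Both reaction energies are differences between the separate, relaxed molecules of the two sides, product side less reactant side; the level is B3LYP-D3(BJ)/def2-SVP in the gas phase, for geometries and harmonic frequencies too; in this class two molecules become one; free energies are for ideal gases at 298.15 K, each species at 1 atm; the entropy term of a correction is minus that temperature times the change of entropy, so a loss of entropy gives it a plus sign. This step has an electronic reaction energy of -46.5 kcal/mol; in free energy it stands at -27.5 kcal/mol: a correction of +19.0 kcal/mol. +17.4 kcal/mol is the entropy term by itself: two freely moving molecules have become one, which trades translation and rotation for vibration; beside the entropy term stands +1.6 kcal/mol of zero-point energy and thermal enthalpy. Taking every class together, over 30,148 computed steps in which two molecules become one, none larger than 28 non-hydrogen atoms, +18.1 kcal/mol is the median correction, and from +16.0 kcal/mol to +19.8 kcal/mol lie four in five; a step of an unknown class can go by the rule by the count of molecules: add 18.1 kcal/mol to its electronic reaction energy, with a margin of 2.1 kcal/mol. The margin is too narrow for some kinds of joining, though, whose correction is only about 15 kcal/mol. Taken by itself, this class has 182 counted steps with a median correction of +17.7 kcal/mol, and +15.7 kcal/mol to +19.3 kcal/mol holds four in five; the step told here stands inside that range. The reaction energy in free energy of a further step of this class is estimated as its electronic reaction energy plus 17.7 kcal/mol, the margin being 2.0 kcal/mol (how far that range reaches from its median: at least four in five of the counted steps stay within that margin); both margins are on the correction between the two kinds of energy, neither on the level's own error. Here the rule by the count of molecules yields -28.4 kcal/mol and the calculation -27.5 kcal/mol: a gap of 0.9 kcal/mol, inside that rule's margin of 2.1 kcal/mol. Worked with the class's median, -46.5 kcal/mol plus 17.7 kcal/mol comes to -28.8 kcal/mol, which lies 1.3 kcal/mol from the computed -27.5 kcal/mol, inside the class's margin of 2.0 kcal/mol; of the two the rule by the count of molecules lands nearer.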